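`C[C:9]1(C)[CH:7]=[CH:6][C:5](c2ccccc2)=[CH:2][S:8]1`

What sits at the reacting atoms? S8 is bonded to C2 and to C9, C9 carries two methyl groups, and the phenyl group stands on C5, the neighbour of C2. The reaction as drawn is `C[C:9]1(C)[CH:7]=[CH:6][C:5](c2ccccc2)=[CH:2][S:8]1>>C[C:9](C)=[CH:7]/[CH:6]=[C:5](/c1ccccc1)[CH:2]=[S:8]`. As drawn, from left to right, this step is a six-electron ring opening of a 2H-thiopyran, in which the bond from sulfur to the saturated ring carbon breaks, to an open-chain thiocarbonyl compound with a cis middle double bond. Read bond by bond, S8-C9 breaks. S8-C2, C9-C7 and C6-C5 each rise to a double bond. C7-C6 and C5-C2 each drop to a single bond.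

What, then, does the open form cost, and what does the climb toward it cost? The forecaster reasoned that the two methyl groups on C9 would ease the opening. It reasoned that the phenyl group would stabilise the product by conjugation with the new thiocarbonyl and the diene. The forecaster argued that a carbon-sulfur π bond should be weak beside the single bond it replaces. The forecaster concluded that the open form should lie above the ring. For the barrier, the forecaster expected the weak thiocarbonyl to push it up, while it expected the phenyl conjugation and the loosening around C9 to pull it down.

Before any energy can answer, one has to ask what is being counted. What follows is electronic energy at ωB97M-V/def2-TZVP on geometries from B3LYP-D3(BJ)/def2-SVP in the gas phase, with each barrier counted from the reactant at its lowest located minimum, wherever nothing else is named. The ring opening faces a barrier of 32.0 kcal/mol above the reactant at its lowest located minimum, in electronic energy at ωB97M-V/def2-TZVP//B3LYP-D3(BJ)/def2-SVP in the gas phase. The blind forecast of 28.0 kcal/mol for the barrier in electronic energy above the reactant at its lowest located minimum at ωB97M-V/def2-TZVP//B3LYP-D3(BJ)/def2-SVP in the gas phase proved 4.0 kcal/mol too low.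

From which other point can the count start? The minimum at the reactant end of the path is a starting point of its own, and from there the calculation has a barrier of 31.9 kcal/mol above the minimum at the reactant end of the path, in electronic energy at ωB97M-V/def2-TZVP//B3LYP-D3(BJ)/def2-SVP in the gas phase.

Next, what happens to the figure when the structures stay fixed and the method changes? Keeping the structures of the saddle point and of the minima on both sides as B3LYP-D3(BJ)/def2-SVP gave them, the barrier in electronic energy above the reactant at its lowest located minimum in the gas phase is 23.8 kcal/mol at B3LYP-D3(BJ)/def2-SVP, 23.1 kcal/mol at B3LYP-D3(BJ)/6-31G(d), 28.8 kcal/mol at PBE0-D3(BJ)/def2-TZVP, 30.6 kcal/mol at ωB97X-D/def2-TZVP and 32.0 kcal/mol at ωB97M-V/def2-TZVP. A sceptic then asks how far each value stands from the one at the level that produced the geometries. With B3LYP-D3(BJ)/def2-SVP as the reference, B3LYP-D3(BJ)/6-31G(d)//B3LYP-D3(BJ)/def2-SVP moves the barrier, counted from the reactant at its lowest located minimum, by no more than 0.7 kcal/mol, in electronic energy in the gas phase: the two values count as about the same. In the second comparison, with B3LYP-D3(BJ)/def2-SVP as the reference, PBE0-D3(BJ)/def2-TZVP//B3LYP-D3(BJ)/def2-SVP gives a barrier, counted from the reactant at its lowest located minimum, that is 5.0 kcal/mol higher, in electronic energy in the gas phase. In the third, with B3LYP-D3(BJ)/def2-SVP as the reference, ωB97X-D/def2-TZVP//B3LYP-D3(BJ)/def2-SVP gives a barrier, counted from the reactant at its lowest located minimum, that is 6.8 kcal/mol higher, in electronic energy in the gas phase.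

Where, finally, does the step lead? The step has a reaction energy of 19.7 kcal/mol between the reactant and the product, each at its lowest located minimum, in electronic energy at ωB97M-V/def2-TZVP//B3LYP-D3(BJ)/def2-SVP in the gas phase. The blind forecast of 7.0 kcal/mol for the reaction energy in electronic energy between the reactant and the product, each at its lowest located minimum at ωB97M-V/def2-TZVP//B3LYP-D3(BJ)/def2-SVP in the gas phase proved 12.7 kcal/mol too low. The path has a reaction energy of 25.4 kcal/mol between the minima at the two ends of the path, in electronic energy at ωB97M-V/def2-TZVP//B3LYP-D3(BJ)/def2-SVP in the gas phase. The calculation adds a reaction energy of 19.5 kcal/mol between the minima at the two ends of the path, in electronic energy at B3LYP-D3(BJ)/def2-SVP in the gas phase.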